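`C(c1ccccc1)C[C@H](C(=O)Nc1cc2ccccc2nc1)[NH:4][C:1]([C@@H:3]1[N:5]([C:8]([CH2:6][NH2:2])=[O:9])[CH2:7][C@@H](N)C1)=O`

Next to the moving bond I find C3 and C7 on N5, both members of a pyrrolidine ring, and on C8 I find O9 and C6. C6 carries the primary amino group at N2. C3 also carries C1, a carbonyl carbon, and the amide nitrogen on C1 holds H4 and a chain ending in a phenyl ring and a quinoline. Here is the drawing: `C(c1ccccc1)C[C@H](C(=O)Nc1cc2ccccc2nc1)[NH:4][C:1]([C@@H:3]1[N:5]([C:8]([CH2:6][NH2:2])=[O:9])[CH2:7][C@@H](N)C1)=O`

The step is a rotation about the bond from carbon to nitrogen of a tertiary amide. I picture C8 turning about N5, taking O9 and C6 with it from one ring flank to the other. The source of both geometries and energies is OrbMol v2 (a neural network potential).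

The drawing leaves me with questions. Which ring carbon faces O9 at each end? Does C8-N5 stretch on the way up? Does N5 stay in one plane with its neighbours, or does it fold? Does H4 stay near N5? Do the arms on C8 and C3 join in? What does the turn cost?

I take the ends first. At the outset C3 stands on the side of O9, and at the finish C7 does. The torsion O9-C8-N5-C7 runs from about -175° at the outset to 66° at the top and to about 10° at the finish. The torsion O9-C8-N5-C3 goes from about 5° through -60° at the top to about 180°. At the top C3 and C7 straddle the carbonyl plane and lean toward O9.

Now the bond and its nitrogen. C8-N5 is 1.36 Å at the outset, 1.44 Å at the top and 1.37 Å at the finish. At the top the sum of the three bond angles at N5 comes to about 340°; it is 360° at the outset and 359° at the finish.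

I turn to the amide on C3. At the top the contact H4···N5 reads 3.1 Å; it is 2.3 Å at the outset and 2.3 Å at the finish. A turn about C3-C1 comes with the motion.

Then the arm on C8. The group joined through C6-C8 turns as well. The torsion angle N2-C6-C8-O9 passes from about -15° at the outset to -2° at the top and to about 25° at the finish. C8-C6 runs from 1.52 Å at the outset to 1.51 Å at the top and to 1.53 Å at the finish. The potential imitates ωB97M-V with def2-TZVPD.

Now the energies. Counting starts at the starting form, in gas-phase electronic energy, unless said otherwise. The turn passes a saddle point 20.1 kcal/mol above the start in electronic energy and carries a barrier of 20.0 kcal/mol in free energy at 298 K, low modes after Grimme. One initial conformer stands behind the barrier. The end lies at 0.4 kcal/mol in electronic energy against the start, which counts as level. The free energy of the step at 298 K comes to 0.2 kcal/mol.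

A last note on N5. Only one of the two paths over the top was followed.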